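Look at what is drawn before asking for any energy: `C/[CH:2]=[CH:4]/[CH:3]=[CH:9]/CO.CC(=O)[C:6]#[CH:1]>>CC(=O)[C:6]1=[CH:1][C@@H:9](CO)[CH:3]=[CH:4][C@H:2]1C`. C2 carries a methyl group, C9 a hydroxymethyl group, C6 an acetyl group, and C1 carries its hydrogen alone. C2-C6 and C9-C1 are the new bonds, and they close a six-membered ring. C2-C4 and C3-C9 each drop to a single bond, and C4-C3 rises to a double bond. C6-C1, a triple bond on the left, is drawn double on the right.

The step drawn here, read from left to right, is a Diels-Alder reaction with an alkyne as the dienophile. Turning an acyl group about its bond to the alkyne carbon can give more than one saddle point, and only one of them is given here, so its barrier is not shown to be the lowest; in a check of twelve reactions of ester and ketone alkynes (b3lyp-d3bj with def2-svp, three starts each, one group turned) two or three were found, the next about as high as the lowest on ten.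

What could anyone say from the structures alone? The forecaster reasoned that the alkyl-type groups on the diene would make it mildly electron-rich. It reasoned that the acetyl group would lower the empty orbital of the triple bond. The forecaster judged that an alkyne should react less readily than the matching alkene, since a shorter triple bond should overlap less well. That should leave a barrier somewhat above that of an alkene partner. The forecaster expected a strongly exothermic step, since two pi bonds would be traded for two sigma bonds.

Those are expectations, and a sceptic asks next what exactly is to be compared with them. A barrier needs its terms named. The setting, unless another is named: electronic energy, ωB97M-V/def2-TZVP//B3LYP-D3(BJ)/def2-SVP, the gas phase, with a barrier measured from the separated molecules.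

How high, then, is the saddle point? The calculation gives a barrier of 17.2 kcal/mol at ωB97M-V/def2-TZVP//B3LYP-D3(BJ)/def2-SVP in the gas phase, in electronic energy, above the separated molecules. On the height of the climb, the blind forecast of 23.0 kcal/mol for the barrier in electronic energy above the separated molecules at ωB97M-V/def2-TZVP//B3LYP-D3(BJ)/def2-SVP in the gas phase came out 5.8 kcal/mol too high.

But molecules vibrate, so is a bare electronic energy enough? Zero-point energy is the vibrational energy that a molecule keeps even in its lowest state. With that term the climb comes to a barrier of 18.4 kcal/mol at ωB97M-V/def2-TZVP//B3LYP-D3(BJ)/def2-SVP in the gas phase, in electronic energy with zero-point energy, above the separated molecules. What does enthalpy say? It brings a barrier of 17.8 kcal/mol at ωB97M-V/def2-TZVP//B3LYP-D3(BJ)/def2-SVP in the gas phase, in enthalpy, above the separated molecules.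

And free energy, the quantity a careful reader asks for next? The harmonic treatment yields a barrier of 31.5 kcal/mol at ωB97M-V/def2-TZVP//B3LYP-D3(BJ)/def2-SVP in the gas phase, in free energy (harmonic, 1 atm), above the separated molecules. How much hangs on the handling of the low modes? The treatment after Grimme yields a barrier of 32.2 kcal/mol at ωB97M-V/def2-TZVP//B3LYP-D3(BJ)/def2-SVP in the gas phase, in free energy (low modes after Grimme, 1 atm), above the separated molecules. The standard state is still open. At the molar state the harmonic treatment comes to a barrier of 29.6 kcal/mol at ωB97M-V/def2-TZVP//B3LYP-D3(BJ)/def2-SVP in the gas phase, in free energy (harmonic, 1 M), above the separated molecules. The treatment after Grimme, at that same state, comes to a barrier of 30.3 kcal/mol at ωB97M-V/def2-TZVP//B3LYP-D3(BJ)/def2-SVP in the gas phase, in free energy (low modes after Grimme, 1 M), above the separated molecules.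

One question is left: counted from where? The two partners form a complex at the reactant end of the path, and that minimum is a starting point of its own. Counted from it, the climb is a barrier of 20.3 kcal/mol at ωB97M-V/def2-TZVP//B3LYP-D3(BJ)/def2-SVP in the gas phase, in electronic energy, above the complex of the two partners. From the same complex, the free-energy count after Grimme stands at a barrier of 22.1 kcal/mol at ωB97M-V/def2-TZVP//B3LYP-D3(BJ)/def2-SVP in the gas phase, in free energy (low modes after Grimme, 1 atm), above the complex of the two partners.

Where does the step lead? The path ends with a reaction energy of -61.4 kcal/mol at B3LYP-D3(BJ)/def2-SVP in the gas phase, in electronic energy, between the minima at the two ends of the path. The same path ends with a reaction energy of -62.8 kcal/mol at ωB97M-V/def2-TZVP//B3LYP-D3(BJ)/def2-SVP in the gas phase, in electronic energy, between the minima at the two ends of the path. The two sides have a reaction energy of -67.4 kcal/mol at ωB97M-V/def2-TZVP//B3LYP-D3(BJ)/def2-SVP in the gas phase, in electronic energy, between the separate, relaxed molecules of the two sides. The blind forecast of -48.0 kcal/mol for the reaction energy in electronic energy between the separate, relaxed molecules of the two sides at ωB97M-V/def2-TZVP//B3LYP-D3(BJ)/def2-SVP in the gas phase came out 19.4 kcal/mol too high.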